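Read the groups off the drawn reaction: `CC[C:3](=[O:9])/[CH:4]=[C:5](/C)[O:7][C:8](=O)c1cccnc1>>CC/[C:3]([O:9][C:8](=O)c1cccnc1)=[CH:4]/[C:5](C)=[O:7]`. On the left, C3 is a ketone carbon: it carries an ethyl group, and O9 is its carbonyl oxygen. C4 bears one hydrogen and stands between C3 and C5, with a double bond to C5. C5 carries a methyl group and O7, so that end of the molecule is an enol ester. O7 links C5 to C8, and C8 is an ester carbonyl carbon with a ring on its other side. That ring has six ring atoms, one of them a nitrogen, and one ring carbon lies between the nitrogen and the carbon that bears the carbonyl group. O9 and C8 have no bond between them on the left; along the bonds, four atoms lie between them: C3, C4, C5 and O7.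

On the right, the same atoms stand in a new arrangement. C8 with its ring now stands on O9, and O7 is a ketone oxygen on C5, beside the methyl group. C3 still has its ethyl group, and it is now the carbon with the double bond to C4. So the product is again an enol ester carrying a ketone, with the ethyl and methyl ends swapped: the acyl group has passed from the oxygen at the methyl end to the oxygen at the ethyl end. One bond forms and one breaks: O9-C8 forms and O7-C8 breaks. The chain between them changes its bonds in the same step: C3-C4 rises to a double bond, C5-O7 rises to a double bond, O9-C3 drops to a single bond, and C4-C5 drops to a single bond. How high is the barrier to this acyl transfer?

Energies are electronic, at B3LYP-D3(BJ)/def2-SVP; the barrier is counted from the minimum at the reactant end of the path; each number in a solvent rests on single points at the gas-phase geometries and is set against the gas phase; 0.5 kcal/mol or less counts as about the same. The calculation finds a barrier of 15.0 kcal/mol in the gas phase for the transfer from O7 to O9. With the conductor-like model, acetonitrile raises the barrier by 0.1 kcal/mol; toluene leaves it unchanged to the tenth of a kcal/mol: both count as about the same as in the gas phase. With SMD, acetonitrile lowers the barrier by 0.2 kcal/mol; toluene lowers it by 0.1 kcal/mol: both count as about the same as in the gas phase. Which of the two continuum models is used, the conductor-like one or SMD, moves the barrier by no more than 0.5 kcal/mol for either solvent. Charges are IAO charges. The labelled atoms are the ketone oxygen O9 and its carbon C3 on the left, the alkene carbons C4 and C5, the ester oxygen O7 and the acyl carbon C8; at them O9-C8 forms, O7-C8 breaks, C3-C4 rises to a double bond, C5-O7 rises to a double bond, O9-C3 drops to a single bond and C4-C5 drops to a single bond. At the transition state the labelled atoms bear about as much charge, signs aside, as at the reactant end of the path. Take 100 steps computed alike whose labelled atoms bear about as much charge, signs aside, at the transition state: acetonitrile in the conductor-like model lowers the barrier in 46 of them, leaves it about the same in 36 and raises it in 18; this step is among the 36 with about the same barrier; in SMD acetonitrile leaves this step's barrier about the same.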